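A: The drawn reactants are `F[C:7]1=[CH:5][CH:1]=[CH:2][C@H:6]1[SiH3:8]` and `[SiH3:8][C@@H:6]1[CH:2]=[CH:1][CH:5]=[C:7]1c1ccco1`. In both, a five-membered carbon ring holds a silyl group on C6, the one saturated ring carbon. The neighbouring ring carbon, C7, carries fluorine in the fluoro member and a furan ring in the 2-furyl member.

B: And the reaction?

A: Si8-C7 forms and Si8-C6 breaks. In the same step, C6-C2 and C5-C1 rise to double bonds, while C7-C5 and C1-C2 drop to single bonds. The varied group stands on the atom that gains the silicon.

B: What would one expect from the structures alone?

A: The forecaster reasoned that the furan ring would be conjugated with the diene in the reactant. It reasoned that this conjugation would be largely given up as C7 became tetrahedral. The forecaster expected the 2-furyl reactant to be stabilised more than its transition state, and that this would raise the barrier. The forecaster mistakenly thought that fluorine would have no conjugation to lose, though a fluorine lone pair is conjugated with the diene in the reactant. It also expected the forming bond to silicon, beside the carbon-fluorine bond, to give some stabilisation at the transition state. The forecaster concluded that the fluoro member should have the lower barrier, by a definite gap. Energies are given in electronic energy at ωB97M-V/def2-TZVP//B3LYP-D3(BJ)/def2-SVP in the gas phase, unless something else is named, and a barrier is counted from the reactant at its lowest located minimum. The blind forecast that the fluoro member would have the lower barrier does not hold: the barrier in electronic energy above the reactant at its lowest located minimum at ωB97M-V/def2-TZVP//B3LYP-D3(BJ)/def2-SVP in the gas phase for the 2-furyl member, 15.4 kcal/mol, is lower than that for the fluoro member, 18.2 kcal/mol. As for the size of the gap, the blind forecast of 3.0 kcal/mol for the gap by which the fluoro member would lie below the other, both barriers taken in electronic energy above the reactant at its lowest located minimum at ωB97M-V/def2-TZVP//B3LYP-D3(BJ)/def2-SVP in the gas phase, came out 5.8 kcal/mol too large.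

B: State the difference once, from one member to the other.

A: Going from the fluoro member to the 2-furyl member, the barrier in electronic energy above the reactant at its lowest located minimum at ωB97M-V/def2-TZVP//B3LYP-D3(BJ)/def2-SVP in the gas phase of the 2-furyl member lies 2.8 kcal/mol below that of the fluoro member.

B: Now the transition states. The two bonds to silicon come next: how far has each one come?

A: By bond order is meant the Wiberg bond order in the IAO basis, by charge the IAO charge, at B3LYP-D3(BJ)/def2-SVP. At the transition state of the 2-furyl member, Si8-C6 and Si8-C7 are about equally far along. Across the pair, the two members are about the same in the mean share of their change in bond order that the two forming and breaking bonds have made, the charge on Si8, the charge on C6 and the synchronicity, all at the transition state. The transition state is central in both members.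

B: Which reacting atom does show a contrast?

A: C7, the carbon that bears the varied group: the charge on C7 at the transition state of the fluoro member, 0.18 e, is more positive than that at the transition state of the 2-furyl member, -0.11 e.

B: And where does the step end?

A: At `F[C:7]1([SiH3:8])[CH:5]=[CH:1][CH:2]=[CH:6]1` and `[SiH3:8][C:7]1(c2ccco2)[CH:6]=[CH:2][CH:1]=[CH:5]1`, with C7 bearing both the silyl group and the varied group. For these two ends, the reaction energy in electronic energy between the separate, relaxed molecules of the two sides at ωB97M-V/def2-TZVP//B3LYP-D3(BJ)/def2-SVP in the gas phase for the fluoro member, 8.4 kcal/mol, is higher than that for the 2-furyl member, 6.0 kcal/mol.

B: And the barriers from the method that gave the geometries?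

A: The barrier in electronic energy above the reactant at its lowest located minimum at B3LYP-D3(BJ)/def2-SVP in the gas phase for the 2-furyl member, 18.2 kcal/mol, is lower than that for the fluoro member, 19.8 kcal/mol.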